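The ring to keep in mind: at the saddle point of `C[n:3]1[cH:5][c:2](O)o[c:6]1=O>>C/[N:3]=[CH:5]/[C@@:2]1(O)O[C:6]1=O`, the reacting atoms N3, C5, C2 and C6 form a ring of four atoms. Now the drawn structures. On the left stands a five-membered ring of N3, C5, C2, the ring oxygen and C6, with a methyl group on N3, a hydrogen on C5, a hydroxyl group on C2 and a carbonyl oxygen on C6. On the right, C2, the ring oxygen and C6 make a three-membered ring, and C5 is attached to C2 as the carbon end of a chain that finishes at the methyl group on N3. C6-C2 forms and N3-C6 breaks. N3-C5 rises to a double bond, and C2-C5 drops to a single bond. The ring oxygen keeps both of its bonds, so C6-C2 closes the three-membered ring.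

Where the structures come from: the saddle point and the minima on both sides were optimised at B3LYP-D3(BJ)/def2-SVP in the gas phase. Every other level below is a single point on those structures, with nothing optimised again. Three questions for these notes. How high is the barrier at the level of the geometry? What reaction energy stands beside it? And how far do those numbers differ at the two other levels?

Unless something else is named, an energy here is an electronic energy at B3LYP-D3(BJ)/def2-SVP in the gas phase, and a barrier is counted from the minimum at the reactant end of the path. The step to the saddle point costs a barrier of 88.0 kcal/mol in electronic energy above the minimum at the reactant end of the path at B3LYP-D3(BJ)/def2-SVP in the gas phase. Beside it stands a reaction energy in electronic energy between the minima at the two ends of the path at B3LYP-D3(BJ)/def2-SVP in the gas phase that comes to 45.8 kcal/mol.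

Two single points remain. The first gives a barrier of 87.4 kcal/mol in electronic energy above the minimum at the reactant end of the path at B3LYP/def2-SVP//B3LYP-D3(BJ)/def2-SVP in the gas phase. Its partner for the two ends of the path is a reaction energy in electronic energy between the minima at the two ends of the path at B3LYP/def2-SVP//B3LYP-D3(BJ)/def2-SVP in the gas phase that comes to 44.9 kcal/mol. Written as a shift, in electronic energy in the gas phase, the change from B3LYP-D3(BJ)/def2-SVP to B3LYP/def2-SVP//B3LYP-D3(BJ)/def2-SVP moves the barrier, counted from the minimum at the reactant end of the path, by 0.6 kcal/mol, which counts as about the same.

The last single point comes out with a barrier of 89.9 kcal/mol in electronic energy above the minimum at the reactant end of the path at M06-2X/def2-TZVP//B3LYP-D3(BJ)/def2-SVP in the gas phase. For the two ends, the calculation has a reaction energy in electronic energy between the minima at the two ends of the path at M06-2X/def2-TZVP//B3LYP-D3(BJ)/def2-SVP in the gas phase that comes to 44.6 kcal/mol. Written as a shift again, in electronic energy in the gas phase, the change from B3LYP-D3(BJ)/def2-SVP to M06-2X/def2-TZVP//B3LYP-D3(BJ)/def2-SVP raises the barrier, counted from the minimum at the reactant end of the path, by 2.0 kcal/mol.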